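`COC(=O)[C:3]1=[C:9](Oc2ccccc2)[N:7](C)[C:4](=[O:6])[C:2]1=[O:10]`

Three substituents sit on the five-membered ring of the reactant: a methyl ester on C3, a phenoxy group on C9 and a methyl group on N7. C3 and C9 are joined by the ring's carbon-carbon double bond. The two remaining ring carbons are adjacent carbonyl carbons, C4 bearing O6 and bonded to N7, and C2 bearing O10 and bonded to C3. The reaction as drawn is `COC(=O)[C:3]1=[C:9](Oc2ccccc2)[N:7](C)[C:4](=[O:6])[C:2]1=[O:10]>>COC(=O)[C:3](/[C:9](Oc1ccccc1)=[N:7]/C)=[C:2]=[O:10].[C-:4]#[O+:6]`. The step drawn here, read from left to right, is a loss of carbon monoxide from a pyrrole-2,3-dione to an imidoylketene. The atom lost from the ring is C4, and both of its ring bonds are cut: N7-C4 breaks and C4-C2 breaks. The ring opens at these two bonds, and C4 departs with O6 as `[C-:4]#[O+:6]`, in which C4-O6 is drawn as a triple bond, with a formal negative charge on C4 and a formal positive charge on O6. In the open-chain product `C/[N:7]=[C:9](\Oc1ccccc1)[C:3](=[C:2]=[O:10])C(=O)OC`, N7-C9 rises to a double bond, C3-C9 drops to a single bond, and C2-C3 rises to a double bond. C2 now bears two double bonds, to C3 and to O10, as the central carbon of the ketene. C3 bears the ester group, C2 and C9, while N7 bears the methyl group and is doubly bonded to C9, which bears the phenoxy group. Measured from the reactant at its lowest located minimum, the two barriers share one level, B3LYP-D3(BJ)/def2-SVP in the gas phase, which also gave geometries and harmonic frequencies; in this class one molecule passes through the saddle point. No vibration is ever at rest; what all of them keep at absolute zero is the zero-point energy, and its change enters the barrier. A correction of -3.1 kcal/mol leads from this step's barrier of 42.7 kcal/mol in electronic energy to 39.6 kcal/mol with zero-point energy. 220 of this class's steps give a median correction of -3.5 kcal/mol; their middle four fifths span -3.7 kcal/mol to -3.2 kcal/mol; the step told here lies over that range. The rule to carry over: electronic barrier less 3.5 kcal/mol gives the barrier with zero-point energy, within 0.3 kcal/mol for at least four in five counted steps. Applied here the rule yields 39.2 kcal/mol, the calculation 39.6 kcal/mol; that leaves 0.4 kcal/mol, which is outside the margin.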